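The first thought on seeing `CCOc1ccc[n:1]c1.C[C:6]1(C(F)(F)F)[O:3][O:5]1>>CCOc1ccc[n+:1]([O-:3])c1.C[C:6](C(F)(F)F)=[O:5]` goes to the ring nitrogen N1 and the peroxide oxygen O3. The step drawn here, read from left to right, is an oxidation of a pyridine at nitrogen to its N-oxide by a dioxirane. Partner A is `CCOc1ccc[n:1]c1`, which bears N1, and partner B is `C[C:6]1(C(F)(F)F)[O:3][O:5]1`, which bears O3, O5 and C6. Partner A is a six-membered ring that holds N1, with an ethoxy group on the ring carbon next but one to N1. In partner B the atoms C6, O3 and O5 make up a three-membered ring, and C6 also bears a methyl group and a trifluoromethyl group. Reading across the arrow, N1-O3 forms while O3-O5 and O3-C6 break, and O5-C6 rises to a double bond. O3 ends on N1 as the oxygen of the N-oxide, and O5 ends as the carbonyl oxygen of the ketone.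

The forecaster reasoned that the lone pair of N1 would attack O3 along the axis of the oxygen-oxygen bond. It pictured a displacement at O3, with O3-O5 lengthening and breaking as N1 approached. The forecaster thought that the heavy work would lie in that approach and that cleavage. It expected O3-C6 to stay essentially intact at the transition state and to break only afterward, as C6 collapsed onto O5. The forecaster argued that the trifluoromethyl group on C6 should make the dioxirane a stronger electrophile and should lower the barrier. It judged that a pyridine lone pair would be a good directional nucleophile. The forecaster concluded that the transfer should be facile and strongly exothermic, because a three-membered peroxide ring would be exchanged for a carbonyl and an N-oxide. It inferred that such a step should have an early transition state. The forecaster guessed a figure for the barrier above the prereactive complex on these lines. N1-O3 should still be long at the transition state and short of bonding, while O3-C6 should be only slightly stretched from its ring value.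

Now the calculation, beginning with the orbitals of the two partners. It places the HOMO of partner A at -6.4 eV at B3LYP-D3(BJ)/def2-SVP and the LUMO of partner B at -1.4 eV at B3LYP-D3(BJ)/def2-SVP. The gap from the HOMO of partner A to the LUMO of partner B at B3LYP-D3(BJ)/def2-SVP, 5.0 eV, is smaller than the gap from the HOMO of partner B to the LUMO of partner A at B3LYP-D3(BJ)/def2-SVP, 7.5 eV.

The energies come next. For these, what follows is electronic energy at M06-2X/def2-TZVP on geometries from B3LYP-D3(BJ)/def2-SVP in the gas phase, with each barrier counted from the complex of the two partners, wherever nothing else is named. The path has a single stage. Across this path the calculation arrives at a reaction energy that comes to -31.6 kcal/mol between the minima at the two ends of the path, in electronic energy at M06-2X/def2-TZVP//B3LYP-D3(BJ)/def2-SVP in the gas phase. The climb on the same path comes out as a barrier of 19.9 kcal/mol above the complex of the two partners, in electronic energy at M06-2X/def2-TZVP//B3LYP-D3(BJ)/def2-SVP in the gas phase. The blind forecast of 9.0 kcal/mol for the barrier in electronic energy above the complex of the two partners at M06-2X/def2-TZVP//B3LYP-D3(BJ)/def2-SVP in the gas phase lies 10.9 kcal/mol under the calculated value.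

The geometry of the new bond is the next question. The optimised structures have an N1-O3 distance of 1.27 Å at the product end of the path and an N1-O3 distance of 1.84 Å at the transition state. The forecast of 2.00 Å for N1-O3 is 0.16 Å longer than the calculated value.

The peroxide ring comes after that. For the oxygen-oxygen bond the path opens with an O3-O5 distance of 1.50 Å at the reactant end of the path, and the transition state has an O3-O5 distance of 1.90 Å at the transition state. The carbon-oxygen bond O3-C6 begins with an O3-C6 distance of 1.37 Å at the reactant end of the path, and the transition state has an O3-C6 distance of 1.43 Å at the transition state. For this distance, the forecast of 1.44 Å for O3-C6 is 0.01 Å longer than the calculated value and counts as a hit.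

How far has each bond come? The charges are IAO charges and the bond orders are of Wiberg's kind, in the IAO basis, at B3LYP-D3(BJ)/def2-SVP. The three bonds on the drawn list appear as N1-O3 with a bond order of 0.46 at the transition state, O3-O5 with a bond order of 0.48 and O3-C6 with a bond order of 0.86. Beside them stands O5-C6 with a bond order of 1.12. The bond order of O3-O5 at the transition state, 0.48, is smaller than that of O3-C6, 0.86. The path pairs N1 with a charge of -0.27 e at the reactant end of the path with N1 with a charge of -0.02 e at the transition state. On the side of partner B it pairs O5 with a charge of -0.23 e at the reactant end of the path with O5 with a charge of -0.46 e at the transition state.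

In terms of progress, N1-O3 has covered 36% of the way to its product bond order, and O3-O5 has covered 50% of the way to its product bond order. O3-C6 has covered 9% of the way to its product bond order. N1-O3 is further along than O3-C6 at the transition state, and at the transition state, O3-C6 is less advanced than O3-O5. Along the path O3-O5 changes before O3-C6. On average the three forming and breaking bonds stand at 32% of their change in bond order at the transition state. On the position of the transition state along the path, the blind forecast that the transition state would be early holds: the transition state is early. M06-2X/def2-TZVP puts this step's barrier too high: on the same geometries ωB97M-V/def2-TZVP gives 17.0 kcal/mol.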